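I start with what is drawn. The reactant is `[CH2:4]=[CH:7][CH2:3][O:8][c:11]1[cH:9][cH:5][cH:10]cc1C(=O)OC`. A benzene ring carries an allyloxy group on C11 through O8. The ring carbon on one side of C11 bears a methyl ester group. The ring carbon on the other side, C9, bears only a hydrogen. The allyl chain runs from O8 to C3, then C7, then the terminal C4.

Now the bonds. C9-C4 forms. O8-C3 breaks. C11-O8 rises to a double bond, and C3-C7 rises to a double bond. C7-C4 drops to a single bond. The product is `[CH2:3]=[CH:7][CH2:4][C@H:9]1[CH:5]=[CH:10]C=C(C(=O)OC)[C:11]1=[O:8]`, a ring ketone in which C9 holds the allyl group and a hydrogen. Six of the labelled atoms form the ring of the transition state, and its shape is a boat.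

What would one expect from this alone? The forecaster reasoned that the ring's delocalised sextet would be given up on the way to the product. It reasoned that the new carbonyl and the new carbon-carbon bond should repay this loss almost but not entirely. It therefore expected the step to cost a little energy. For the barrier, the forecaster thought that the same loss should put it above that of a plain allyl vinyl ether. It expected the boat shape to add a further cost over a chair. It thought that the ester group should matter only slightly.

I need an energy now, and a convention for it: unless something else is named, an energy here is an electronic energy at ωB97M-V/def2-TZVP on geometries from B3LYP-D3(BJ)/def2-SVP in the gas phase, and a barrier is counted from the reactant at its lowest located minimum. For the climb to the saddle point I get a 44.3 kcal/mol barrier in electronic energy above the reactant at its lowest located minimum at ωB97M-V/def2-TZVP//B3LYP-D3(BJ)/def2-SVP in the gas phase. On the barrier, the blind forecast of 37.0 kcal/mol for the barrier in electronic energy above the reactant at its lowest located minimum at ωB97M-V/def2-TZVP//B3LYP-D3(BJ)/def2-SVP in the gas phase came out 7.3 kcal/mol too low. Across the step as a whole there is a 9.6 kcal/mol reaction energy in electronic energy between the separate, relaxed molecules of the two sides at ωB97M-V/def2-TZVP//B3LYP-D3(BJ)/def2-SVP in the gas phase. The blind forecast of 3.0 kcal/mol for the reaction energy in electronic energy between the separate, relaxed molecules of the two sides at ωB97M-V/def2-TZVP//B3LYP-D3(BJ)/def2-SVP in the gas phase came out 6.6 kcal/mol too low.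

One saddle point, several numbers. I change the level and leave the geometries alone: keeping the structures of the saddle point and of the minima on both sides as B3LYP-D3(BJ)/def2-SVP gave them, the barrier in electronic energy above the reactant at its lowest located minimum in the gas phase is 37.6 kcal/mol at B3LYP-D3(BJ)/def2-SVP, 44.2 kcal/mol at M06-2X/6-311+G(d,p), 45.9 kcal/mol at ωB97X-D/def2-SVP, 43.9 kcal/mol at ωB97X-D/def2-TZVP and 44.3 kcal/mol at ωB97M-V/def2-TZVP. I take the shifts one by one. Set against B3LYP-D3(BJ)/def2-SVP, M06-2X/6-311+G(d,p)//B3LYP-D3(BJ)/def2-SVP raises the barrier, counted from the reactant at its lowest located minimum, by 6.6 kcal/mol, both in electronic energy in the gas phase. Set against B3LYP-D3(BJ)/def2-SVP, ωB97X-D/def2-SVP//B3LYP-D3(BJ)/def2-SVP raises the barrier, counted from the reactant at its lowest located minimum, by 8.3 kcal/mol, both in electronic energy in the gas phase. Set against B3LYP-D3(BJ)/def2-SVP, ωB97X-D/def2-TZVP//B3LYP-D3(BJ)/def2-SVP raises the barrier, counted from the reactant at its lowest located minimum, by 6.3 kcal/mol, both in electronic energy in the gas phase.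

The medium comes last. Going from the gas phase to a conductor-like polarizable continuum model of acetonitrile at B3LYP-D3(BJ)/def2-SVP, in electronic energy, lowers the barrier, counted from the reactant at its lowest located minimum, by 2.4 kcal/mol. Going from the gas phase to the SMD (solvation model based on density) continuum model of acetonitrile at B3LYP-D3(BJ)/def2-SVP, in electronic energy, lowers the barrier, counted from the reactant at its lowest located minimum, by 1.7 kcal/mol. Going from the gas phase to a conductor-like polarizable continuum model of toluene at B3LYP-D3(BJ)/def2-SVP, in electronic energy, lowers the barrier, counted from the reactant at its lowest located minimum, by 1.3 kcal/mol. Going from the gas phase to the SMD (solvation model based on density) continuum model of toluene at B3LYP-D3(BJ)/def2-SVP, in electronic energy, moves the barrier, counted from the reactant at its lowest located minimum, by 0.9 kcal/mol, which counts as about the same.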